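`C[C:3]1(C)[O:1][CH:8]=[C:9]1F`

What does the exchange of one group on C9 do to the barrier and to the transition state of this ring opening?

The one change is the group on C9: the fluoro member carries a fluorine atom there, `C[C:3]1(C)[O:1][CH:8]=[C:9]1F`, and the cyano member a cyano group, `C[C:3]1(C)[O:1][CH:8]=[C:9]1C#N`. All other atoms are alike in the two structures. Each molecule is a four-membered ring of one oxygen and three carbons, with two methyl groups on one ring carbon. The reaction of the fluoro member is drawn as `C[C:3]1(C)[O:1][CH:8]=[C:9]1F>>C[C:3](C)=[C:9](F)[CH:8]=[O:1]`, and that of the cyano member goes in the same way to `C[C:3](C)=[C:9](C#N)[CH:8]=[O:1]`. Reading the drawing, O1-C3 breaks and the ring opens. O1-C8 rises to a double bond, C9-C3 rises to a double bond, and C8-C9 drops to a single bond. C9 is an end of C9-C3 and of C8-C9, and it is bonded to C3, an end of the bond that breaks. Two questions are open. How high is the barrier in each member? And what differs between the two transition states?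

Throughout, barriers are counted from the reactant at its lowest located minimum; unless something else is named they are given in electronic energy, in the gas phase, at ωB97M-V/def2-TZVP//B3LYP-D3(BJ)/def2-SVP. For this ring opening, going from the fluoro member to the cyano member lowers the barrier in electronic energy above the reactant at its lowest located minimum at ωB97M-V/def2-TZVP//B3LYP-D3(BJ)/def2-SVP in the gas phase by 4.3 kcal/mol, from 29.6 kcal/mol to 25.3 kcal/mol. Beside this pair of barriers stands another: the barrier in electronic energy above the reactant at its lowest located minimum at B3LYP-D3(BJ)/def2-SVP in the gas phase for the cyano member, 22.4 kcal/mol, is lower than that for the fluoro member, 25.7 kcal/mol.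

Now the transition states, one member against the other. In this part, by bond order is meant the Wiberg bond order in the IAO basis, by charge the IAO charge, at B3LYP-D3(BJ)/def2-SVP. The group stands next to C3. The bond to take up is O1-C3. How far has it travelled at the saddle point? In the calculation, the share of its change in bond order that O1-C3 has made at the transition state of the fluoro member, 52%, is smaller than that at the transition state of the cyano member, 59%. Where on the path do the two saddle points stand? The transition state is central in both members. The step ends at the open molecules drawn above. In the computed energies, the reaction energy in electronic energy between the separate, relaxed molecules of the two sides at ωB97M-V/def2-TZVP//B3LYP-D3(BJ)/def2-SVP in the gas phase for the fluoro member, -27.4 kcal/mol, is lower than that for the cyano member, -19.4 kcal/mol.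

Back to the saddle points and to the two ends of O1-C3. At the oxygen end, the calculation finds that the charge on O1 at the transition state of the fluoro member, -0.45 e, and that at the transition state of the cyano member, -0.44 e, are about the same. At the carbon end, the charge on C3 at the transition state of the fluoro member, 0.23 e, is more negative than that at the transition state of the cyano member, 0.30 e.

Which charge on C3 goes with the lower barrier in this pair?

In this pair the lower barrier in electronic energy above the reactant at its lowest located minimum at ωB97M-V/def2-TZVP//B3LYP-D3(BJ)/def2-SVP in the gas phase goes with the more positive charge on C3 at the transition state.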